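A: Start with the drawing, `C[C@@H:3](C=O)[O:1][CH2:2][CH3:7]`. C3 carries a methyl group, the aldehyde group, the hydrogen H3 and the ether oxygen O1. O1 is bonded to the methylene carbon C2, and C2 to the methyl carbon C7.

B: And the products?

A: Methane, `[CH4:7]`, and `C[C:3](=C[O-])[O+:1]=[CH2:2]`, drawn with a positive formal charge on O1 and a negative one on the former aldehyde oxygen. C7-C2 breaks, C3-H3 breaks, and C7-H3 forms. C2-O1 rises to a double bond, as does the bond from C3 to the aldehyde carbon, while the aldehyde C=O drops to a single bond. The reacting atoms C3, O1, C2, C7 and H3 make a ring of five atoms at the transition state.

B: What would one expect from the structures alone?

A: The forecaster reasoned that two bonds are given up while only one strong bond is gained. It reasoned that charges are separated in the product with nothing around to ease them. The cyclic arrangement was expected to add to the cost of the hydrogen transfer. The forecaster concluded that the step should be strongly uphill, that its barrier should lie above typical pericyclic values, and that the transition state should be late.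

B: And the sequence?

A: The forecaster argued that C7-C2 must loosen before C7 would accept a hydrogen. It thought that developing carbanion character at C7 would pull H3 off C3 before the new bond is truly made. The forecaster pictured a phase of stretching and then a distinct phase of closing, two stages over one barrier.

B: Then let us walk the path. What conventions apply?

A: For the bonds, charges are IAO charges and bond orders are Wiberg bond orders in the IAO basis. For the heights, energies are given in electronic energy at B3LYP-D3(BJ)/def2-SVP in the gas phase, unless something else is named, and a barrier is counted from the minimum at the reactant end of the path.

B: Where do H3 and the methyl carbon stand in the middle of the stretch?

A: In the calculation, at 49% of the stretch of the path in which the bonds change the electronic energy at B3LYP-D3(BJ)/def2-SVP in the gas phase is 80.4 kcal/mol above the minimum at the reactant end of the path, with C7-H3 at 1.47 Å (bond order 0.36), C7-C2 at 2.24 Å (0.53), C3-H3 at 1.35 Å (0.54).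

B: Where does the top lie from there?

A: By the calculation, the transition state comes at 54% of the stretch of the path in which the bonds change. On that position, the blind forecast that the transition state would be late does not hold: judged by how far the bond changes have come, the transition state is central.

B: How do the two breaking bonds stand against each other there?

A: The calculation finds that C7-C2 and C3-H3 are about equally far along at the transition state, and that C3-H3 and C7-H3 are about equally far along at the transition state.

B: How high is the top?

A: The calculation gives an 82.7 kcal/mol barrier in electronic energy above the minimum at the reactant end of the path at B3LYP-D3(BJ)/def2-SVP in the gas phase. With the second functional on the same geometry it gives a 91.3 kcal/mol barrier in electronic energy above the minimum at the reactant end of the path at ωB97M-V/def2-TZVP//B3LYP-D3(BJ)/def2-SVP in the gas phase. On the height, the blind forecast of 85.0 kcal/mol for the barrier in electronic energy above the minimum at the reactant end of the path at B3LYP-D3(BJ)/def2-SVP in the gas phase came out 2.3 kcal/mol too high.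

B: Now look beyond the top, at methane leaving. What about H3 there?

A: The calculation finds that at 74% of the stretch of the path in which the bonds change the electronic energy at B3LYP-D3(BJ)/def2-SVP in the gas phase is 73.7 kcal/mol above the minimum at the reactant end of the path, with C7-H3 at 1.13 Å (bond order 0.83), C7-C2 at 2.41 Å (0.13), C3-H3 at 1.77 Å (0.12).

B: Where does each bond pass its midpoint of change?

A: According to the calculation, C7-C2 reaches half of its change at 49% of the stretch of the path in which the bonds change, C3-H3 reaches half of its change at 51% of that stretch, and C7-H3 reaches half of its change at 52% of that stretch.

B: What of the proposed sequence for H3?

A: On the sequence, the blind forecast that C3-H3 would change before C7-H3 along the path stays open: the calculation does not settle it.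

B: And the form of the path as a whole?

A: On that, the forecast that the path would run in two stages does not hold: the path has a single stage.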